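Read the groups off the drawing: `C[C:3](=[CH2:1])[C:2](C)=[O:8].C1C[CH:9]=[CH:7]O1>>C[C:3]1=[C:2](C)[O:8][C@H:9]2CCO[C@H:7]2[CH2:1]1`. The step drawn here, read from left to right, is a hetero-Diels-Alder reaction of a heterodiene with an alkene. Which atoms react? In the heterodiene, you have the chain C1, C3, C2, O8, with a double bond C1-C3 at one end and a double bond C2-O8 at the other. C1 is a methylene end, C3 and C2 each carry a methyl group, and O8 is the ketone oxygen. The alkene is a five-membered ring with one oxygen in it, and its double bond is C7-C9. C7 bears that ring oxygen, C9 bears a ring methylene, and each has one hydrogen.

What changes? C1-C7 forms and O8-C9 forms. C1-C3, C2-O8 and C7-C9 each drop to a single bond, and C3-C2 rises to a double bond. At the saddle point, the reacting atoms form a ring of six atoms, exo. And the product? You get a new ring fused to the five-membered ring along C7-C9: C9 now bears O8, and C7 bears C1.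

The two barriers told here count from the separated molecules; in this class two molecules meet at the saddle point; all at B3LYP-D3(BJ)/def2-SVP in the gas phase, the geometries and harmonic frequencies too. The zero-point energy is the vibrational energy left at absolute zero; the saddle point's share less the starting point's is added to the electronic barrier. With zero-point energy the barrier of this step reads 22.6 kcal/mol, in electronic energy 21.4 kcal/mol: they differ by the correction, +1.2 kcal/mol. The class is counted over 153 steps: their median correction is +1.7 kcal/mol, and four in five of them fall between +1.4 kcal/mol and +2.0 kcal/mol; the step told here lies under that range. For a further step of the class: its electronic barrier plus 1.7 kcal/mol, margin 0.3 kcal/mol: enough in at least four of five counted steps. Tried on this step: 21.4 kcal/mol and 1.7 kcal/mol add up to 23.1 kcal/mol; the calculation gives 22.6 kcal/mol: 0.5 kcal/mol off, outside the margin. B3LYP-D3(BJ)/def2-SVP puts this step's electronic barrier too low: on the same geometries ωB97M-V/def2-TZVP gives 29.2 kcal/mol.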